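The bonds to make and break in `COc1ccc(/[CH:2]=[CH:1]\[CH2:6][N:5]=[N+:8]=[N-:4])cc1>>COc1ccc([C@@H:2]([CH:1]=[CH2:6])[N:4]=[N+:8]=[N-:5])cc1`: N4-C2 forms, N5-C6 breaks. As drawn, from left to right, this step is a [3,3]-sigmatropic shift of an allylic azide (Winstein rearrangement). The reactant is a benzene ring with a methoxy group and, para to it, a three-carbon chain attached through C2. C2 and C1 are the two alkene carbons, each with one hydrogen, and the aryl ring and C6 stand cis across C1-C2 as drawn. C6 is a methylene carbon bearing the azide through N5. In that azide, N8 in the middle has the positive formal charge and the terminal N4 has the negative one. In the product, N4 is the azide nitrogen bound to carbon, and the terminal N5 has the negative formal charge. C1-C2 drops to a single bond, and C1-C6 rises to a double bond, which makes C6 the methylene end of a vinyl group. C2 now bears the aryl ring, one hydrogen, the azide and that vinyl group, and it is a stereocentre, drawn as a single enantiomer. Barriers are told in electronic energy, at B3LYP-D3(BJ)/def2-SVP; as its zero a barrier has the reactant at its lowest located minimum; a solvent model enters by single points alone, on the geometries optimised in the gas phase. The barrier of this step is 26.0 kcal/mol in the gas phase, 24.9 kcal/mol in a conductor-like polarizable continuum model of toluene, a shift of -1.1 kcal/mol with the change of medium. Among the steps counted for the class, 140 in all, eight of ten shifts lie from -1.4 kcal/mol to -0.4 kcal/mol, around a median of -0.9 kcal/mol; this step is one of the counted; it lies within that span. Turning to a further step of this class, the class's rule gives that step's barrier in the conductor-like model of toluene as the one in the gas phase less 0.9 kcal/mol, in most cases within 0.5 kcal/mol, the span's greatest distance from the median; the margin takes up the spread of the shift: how near a continuum model comes to a real solvent is another matter; more than half of the median shift is margin here (0.5 kcal/mol of 0.9 kcal/mol): the direction carries to a further step, the size much less so. For the step at hand, 26.0 kcal/mol less 0.9 kcal/mol gives 25.1 kcal/mol; in the conductor-like model of toluene the calculation finds 24.9 kcal/mol; the two lie 0.2 kcal/mol apart, inside the margin; had nothing been taken off, 1.1 kcal/mol would lie between the two.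

How often such an estimate holds was counted on some computed cases of the class; for further cases it may hold less often.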